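Notes on a pair of ring closures, starting from the drawings. The hydrogen member starts from `[H]/[N:4]=[CH:5]/[C:9](C)=[CH:7]/N` and the hydroxy member from `C[C:9](/[CH:5]=[N:4]/O)=[CH:7]\N`. The chain N4, C5, C9, C7 is common to both. C9 carries a methyl group, C7 carries an amino group, and N4 carries the one group that varies. C7-N4 forms, which gives the four-membered rings of `CC1=CNC1N` and `CC1=CN(O)C1N`. The varied group therefore sits directly on an atom that receives the new bond.

The forecaster reasoned that the oxygen lone pairs would stabilise the open chain and would leave the nitrogen end reluctant to pyramidalise. It reasoned that the hydroxy group should also pull electron density away from the nitrogen lone pair, so that the nitrogen would be a poorer partner for the amino-bearing carbon. The forecaster pictured lone pair repulsion in the small ring and a loss of conjugation that would not be repaid. The hydrogen member was expected to lose less conjugation on closing. The forecaster expected the hydrogen member to have the lower barrier, with the other member expected to lie somewhat above it.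

Convention for the energies: what follows is electronic energy at ωB97M-V/def2-TZVP on geometries from B3LYP-D3(BJ)/def2-SVP in the gas phase wherever nothing else is named, with each barrier counted from the minimum at the reactant end of the path. On which member comes out below the other: the blind forecast that the hydrogen member would have the lower barrier does not hold: the barrier in electronic energy above the minimum at the reactant end of the path at ωB97M-V/def2-TZVP//B3LYP-D3(BJ)/def2-SVP in the gas phase for the hydroxy member, 32.9 kcal/mol, is lower than that for the hydrogen member, 36.5 kcal/mol. The blind forecast of 3.0 kcal/mol for the gap by which the hydrogen member would lie below the other, both barriers taken in electronic energy above the minimum at the reactant end of the path at ωB97M-V/def2-TZVP//B3LYP-D3(BJ)/def2-SVP in the gas phase, came out 6.6 kcal/mol too large. From one member to the other, the barrier in electronic energy above the minimum at the reactant end of the path at ωB97M-V/def2-TZVP//B3LYP-D3(BJ)/def2-SVP in the gas phase of the hydroxy member lies 3.6 kcal/mol below that of the hydrogen member.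

Now the two transition states, where the reacting atoms form a ring of four atoms. A note on definitions: charges are IAO charges and bond orders are Wiberg bond orders in the IAO basis, at B3LYP-D3(BJ)/def2-SVP. The bond to ask about is the one at the substituted atom. In the calculation, C7-N4 has covered 50% of the way to its product bond order at the transition state of the hydrogen member, and C7-N4 has covered 55% of the way to its product bond order at the transition state of the hydroxy member. As for position along the path, the transition state is central in both members.

Next the charges, starting with the atom that carries the varied group: the charge on N4 at the transition state of the hydroxy member, -0.18 e, is more positive than that at the transition state of the hydrogen member, -0.49 e. At the other end of the new bond, the charge on C7 at the transition state of the hydroxy member, 0.07 e, is more negative than that at the transition state of the hydrogen member, 0.11 e.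

Where does the step end? Between the two minima, the reaction energy in electronic energy between the minima at the two ends of the path at ωB97M-V/def2-TZVP//B3LYP-D3(BJ)/def2-SVP in the gas phase for the hydrogen member, 19.0 kcal/mol, is lower than that for the hydroxy member, 20.7 kcal/mol.

Finally the barriers at the level of the geometries themselves. The hydrogen member has a barrier of 37.0 kcal/mol in electronic energy above the minimum at the reactant end of the path at B3LYP-D3(BJ)/def2-SVP in the gas phase for the hydrogen member. The hydroxy member has a barrier of 33.9 kcal/mol in electronic energy above the minimum at the reactant end of the path at B3LYP-D3(BJ)/def2-SVP in the gas phase for the hydroxy member.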